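`Fc1cccc([N:5]=[N+:8]=[N-:4])c1.O=C[CH:3]=[CH2:6]`

How does this azide join onto this alkene, and how high is the barrier on the way?

Let us begin with what the drawing alone tells us. The azide is a chain of three nitrogens, N5, N8 and N4. N5 sits at one end and carries the benzene ring, which has a fluorine meta to the nitrogen. N8 in the middle bears a formal positive charge, and N4 at the other end bears a formal negative charge. The alkene has two carbons. C3 carries the aldehyde group and one hydrogen, and C6 is a methylene end with nothing else on it. Here is the whole change as drawn: `Fc1cccc([N:5]=[N+:8]=[N-:4])c1.O=C[CH:3]=[CH2:6]>>O=C[C@H:3]1[N:5](c2cccc(F)c2)[N:8]=[N:4][CH2:6]1`.

Compare the two sides atom by atom. N5-C3 is a new bond and N4-C6 is a new bond, so two bonds form. C3-C6 drops to a single bond, and N5-N8 drops to a single bond. The product has a ring of five atoms: C3, N5, N8, N4 and C6. In that ring the benzene ring stands on N5 and the aldehyde group stands on C3, the same places they held in the two partners. The carbon-oxygen double bond of the aldehyde group looks the same on both sides, and so does the carbon-fluorine bond.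

As drawn, from left to right, this step is a 1,3-dipolar cycloaddition of an azide to an alkene.

That much comes from the drawing. The rest has to come from the calculation, and we will take it along the path from the reactant end to the product end. The setting, unless another is named: electronic energy, B3LYP-D3(BJ)/def2-SVP, the gas phase, with a barrier measured from the complex of the two partners. Also, bond orders are Wiberg bond orders in the IAO basis.

Take N5-C3 and N4-C6 as the two bonds to watch. 3% of the way along the stretch of the path in which the bonds change, the electronic energy at B3LYP-D3(BJ)/def2-SVP in the gas phase lies 7.0 kcal/mol above the complex of the two partners; N5-C3 measures 2.55 Å (bond order 0.05), N4-C6 measures 2.55 Å (0.07).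

How high is the barrier on this path? The calculation gives a 17.0 kcal/mol barrier in electronic energy above the complex of the two partners at B3LYP-D3(BJ)/def2-SVP in the gas phase. Beside it stands a 21.8 kcal/mol barrier in electronic energy above the complex of the two partners at ωB97M-V/def2-TZVP//B3LYP-D3(BJ)/def2-SVP in the gas phase.

Where does the transition state lie? The transition state lies at 46% of the stretch of the path in which the bonds change.

And how far have the bond changes come there? Judged by how far the bond changes have come at the transition state, 38% on average (under 40% early, over 60% late), the transition state is early; the per cent of the stretch says where it lies on the way, which is another measure. Along the path the bonds change in one stage.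

Now look again at N5-C3 and N4-C6. 46% of the way along the stretch of the path in which the bonds change, the electronic energy at B3LYP-D3(BJ)/def2-SVP in the gas phase lies 17.0 kcal/mol above the complex of the two partners; N5-C3 measures 2.18 Å (bond order 0.30), N4-C6 measures 1.99 Å (0.46).

From the point at 46% of that stretch the energy has 36.0 kcal/mol yet to fall to the minimum at the product end of the path. In the calculation the step has a reaction energy that comes to -19.0 kcal/mol in electronic energy between the minima at the two ends of the path at B3LYP-D3(BJ)/def2-SVP in the gas phase.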